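`F[C:7]1=[CH:5][C@H:9]2O[C@@H:1]1[CH:2]=[CH:8]2`

Note to self, start with the groups: fluorine sits on C7, hydrogen on C5, and the neighbouring bridgeheads C1 and C9 each carry one hydrogen and the bridging oxygen, in `F[C:7]1=[CH:5][C@H:9]2O[C@@H:1]1[CH:2]=[CH:8]2>>F[C:7]#[CH:5].o1[cH:9][cH:8][cH:2][cH:1]1`. The step drawn here, read from left to right, is a retro-Diels-Alder loss of an alkyne from a 7-oxanorbornadiene to a furan.

The reactant `F[C:7]1=[CH:5][C@@H:9]2[CH:8]=[CH:2][C@H:1]1O2` is a bicycle with two bridgehead carbons, C1 and C9. Three bridges join them. The first is the single oxygen atom. The second is the double bond C7-C5, with C7 bonded to C1 and C5 bonded to C9. The third is the double bond between C2 and C8, with C2 bonded to C1 and C8 bonded to C9; each of these two carbons bears one hydrogen and nothing else. Going round the carbons alone gives a six-membered ring: C1, C7, C5, C9, C8, C2. The oxygen bridge splits this into two five-membered rings, one containing each double bond.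

Two single bonds break, C9-C5 and C1-C7, and both join a bridgehead to the fluorine-bearing bridge. C1-C7 ends at the carbon with fluorine, C9-C5 at the carbon with hydrogen. No new bond between separate atoms is drawn on this side of the arrow: every other change is one of bond order.

Two molecules stand on the right, `[CH:5]#[C:7]F` and `[cH:2]1[cH:8][cH:9]o[cH:1]1`. The first is the alkyne, whose new triple bond is C7-C5, with fluorine on C7 and hydrogen on C5. The second is the furan, a five-membered ring of the oxygen with C1, C2, C8 and C9, each carbon bearing one hydrogen. In it C9-C8 rises to a double bond, C2-C1 rises to a double bond, and C8-C2 drops to a single bond.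

In this class one molecule passes through the saddle point; level, geometries and harmonic frequencies: B3LYP-D3(BJ)/def2-SVP; an ideal gas, 298.15 K, 1 atm; barriers count from the reactant at its lowest located minimum. The Gibbs free energy of activation is the electronic barrier plus the changes in zero-point energy and thermal enthalpy, plus the entropy term, which is minus the temperature times the change in entropy. In electronic energy 43.5 kcal/mol, in free energy 39.8 kcal/mol: this reaction's correction comes to -3.7 kcal/mol. One molecule keeps its translation and nearly all its rotation: the entropy term alone comes to -1.6 kcal/mol. Four in five of 196 counted reactions of the class show a correction from -4.4 kcal/mol to -3.0 kcal/mol, median -3.8 kcal/mol; here it lies inside that range. Taking 3.8 kcal/mol off the electronic barrier of each of these reactions gave the one in free energy to within 0.8 kcal/mol in at least four cases in five: the margin to keep. What the median correction gives here, 39.7 kcal/mol, misses the computed 39.8 kcal/mol by 0.1 kcal/mol: inside the margin.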